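Two bonds have to be made in `COC(=O)C[N:7]=[N+:4]=[N-:5].FC(F)[C:3]#[CH:9]>>COC(=O)C[n:7]1[n:4][n:5][cH:9][c:3]1C(F)F`: N7-C3 and N5-C9. N7 is the azide nitrogen that carries the methylene group of the ester, N5 is the terminal azide nitrogen, C3 is the alkyne carbon that bears the difluoromethyl group, and C9 is the alkyne carbon that bears hydrogen. Nothing is drawn as broken outright, yet C3-C9 is a triple bond on the left and a ring bond on the right, and N4-N5 ends up inside the ring as well. The product holds a five-membered ring.

As drawn, from left to right, this step is a 1,3-dipolar cycloaddition of an azide to an alkyne.

What has to be known now? How high does the saddle point stand above the starting molecules, and what kind of energy does that height refer to? Does the number stay put when the kind of energy, the level or the medium is changed?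

A height needs a convention: what follows is electronic energy at ωB97M-V/def2-TZVP on geometries from B3LYP-D3(BJ)/def2-SVP in the gas phase wherever nothing else is named, with each barrier counted from the separated molecules. For this saddle point the calculation finds a barrier in electronic energy above the separated molecules at ωB97M-V/def2-TZVP//B3LYP-D3(BJ)/def2-SVP in the gas phase that comes to 14.3 kcal/mol.

Is that the number a sceptic should quote? Zero-point motion is the first thing to ask about, and here there is a barrier in electronic energy with zero-point energy above the separated molecules at ωB97M-V/def2-TZVP//B3LYP-D3(BJ)/def2-SVP in the gas phase that comes to 15.2 kcal/mol. Enthalpy comes next, with a barrier in enthalpy above the separated molecules at ωB97M-V/def2-TZVP//B3LYP-D3(BJ)/def2-SVP in the gas phase that comes to 14.7 kcal/mol.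

Then the question becomes which free energy is meant. The harmonic treatment brings a barrier in free energy (harmonic, 1 atm) above the separated molecules at ωB97M-V/def2-TZVP//B3LYP-D3(BJ)/def2-SVP in the gas phase that comes to 28.0 kcal/mol. The treatment of the low modes brings a barrier in free energy (low modes after Grimme, 1 atm) above the separated molecules at ωB97M-V/def2-TZVP//B3LYP-D3(BJ)/def2-SVP in the gas phase that comes to 28.8 kcal/mol.

The standard state of a free energy is the reference concentration of each dissolved species at which that free energy is quoted. With the other standard state, the harmonic treatment has a barrier in free energy (harmonic, 1 M) above the separated molecules at ωB97M-V/def2-TZVP//B3LYP-D3(BJ)/def2-SVP in the gas phase that comes to 26.1 kcal/mol. The low modes after Grimme have a barrier in free energy (low modes after Grimme, 1 M) above the separated molecules at ωB97M-V/def2-TZVP//B3LYP-D3(BJ)/def2-SVP in the gas phase that comes to 26.9 kcal/mol.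

What happens to the number when the method changes and the structures stay put? On the geometries optimised at B3LYP-D3(BJ)/def2-SVP, the saddle point's and those of the minima on both sides, the barrier in electronic energy above the separated molecules in the gas phase comes to 7.6 kcal/mol at B3LYP-D3(BJ)/def2-SVP, 13.6 kcal/mol at M06-2X/6-311+G(d,p), 16.6 kcal/mol at M06-2X/def2-TZVP, 11.7 kcal/mol at ωB97X-D/def2-SVP and 14.3 kcal/mol at ωB97M-V/def2-TZVP.

Each of these can also be held against the level that made the geometries. In the calculation, in electronic energy in the gas phase, the change from B3LYP-D3(BJ)/def2-SVP to M06-2X/6-311+G(d,p)//B3LYP-D3(BJ)/def2-SVP raises the barrier, counted from the separated molecules, by 6.0 kcal/mol. Likewise, in electronic energy in the gas phase, the change from B3LYP-D3(BJ)/def2-SVP to M06-2X/def2-TZVP//B3LYP-D3(BJ)/def2-SVP raises the barrier, counted from the separated molecules, by 9.0 kcal/mol. The third comparison is this one: in electronic energy in the gas phase, the change from B3LYP-D3(BJ)/def2-SVP to ωB97X-D/def2-SVP//B3LYP-D3(BJ)/def2-SVP raises the barrier, counted from the separated molecules, by 4.1 kcal/mol.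

What remains is the surroundings of the molecules, and what they do to the barrier. Going from the gas phase to a conductor-like polarizable continuum model of acetonitrile at B3LYP-D3(BJ)/def2-SVP, in electronic energy, raises the barrier, counted from the separated molecules, by 2.3 kcal/mol, and going from the gas phase to the SMD (solvation model based on density) continuum model of acetonitrile at B3LYP-D3(BJ)/def2-SVP, in electronic energy, raises the barrier, counted from the separated molecules, by 1.1 kcal/mol. Going from the gas phase to a conductor-like polarizable continuum model of toluene at B3LYP-D3(BJ)/def2-SVP, in electronic energy, raises the barrier, counted from the separated molecules, by 1.3 kcal/mol, and going from the gas phase to the SMD (solvation model based on density) continuum model of toluene at B3LYP-D3(BJ)/def2-SVP, in electronic energy, moves the barrier, counted from the separated molecules, by 0.1 kcal/mol, which counts as about the same.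

Where does the step lead? The step ends with a reaction energy in electronic energy between the minima at the two ends of the path at B3LYP-D3(BJ)/def2-SVP in the gas phase that comes to -71.7 kcal/mol. The path closes with a reaction energy in electronic energy between the minima at the two ends of the path at ωB97M-V/def2-TZVP//B3LYP-D3(BJ)/def2-SVP in the gas phase that comes to -73.9 kcal/mol.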